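`O=c1o[cH:7][cH:3][cH:4][c:8]1C(F)(F)F.CC(C)(C)[C:5]#[CH:6]>>CC(C)(C)[C:5]1=[CH:6][C@H:7]2OC(=O)[C@:8]1(C(F)(F)F)[CH:4]=[CH:3]2`

`O=c1o[cH:7][cH:3][cH:4][c:8]1C(F)(F)F.c1coc([C:5]#[CH:6])c1>>O=C1O[C@H:7]2[CH:3]=[CH:4][C@:8]1(C(F)(F)F)[C:5](c1ccco1)=[CH:6]2`

Taken from left to right as drawn, the one reaction is a Diels-Alder reaction of a 2-pyrone with an alkyne and so is the other.

The tert-butyl member and the 2-furyl member differ in a single group: the tert-butyl group on C5 of the alkyne in the one is a 2-furyl group on C5 in the other. The left-hand side of each reaction holds two separate molecules. One is common to both members: a six-membered ring of five carbons and one oxygen, with a carbonyl group in the ring. In this pyrone the ring oxygen is bonded to C7, and the trifluoromethyl group stands on C8, next to the carbonyl carbon. The other molecule is the alkyne, with the changed group on C5 and a hydrogen on C6. The right-hand side of each reaction holds one molecule: a six-membered carbon ring bridged by the ester link of the former pyrone. Two bonds form in both members, C8-C5 and C7-C6, and no bond is lost outright. C5-C6, a triple bond on the left-hand side, is a double bond on the right-hand side. C3-C7 and C8-C4 each drops to a single bond, and C4-C3 rises to a double bond. The changed group stands directly on C5 on both sides, so it sits on an atom whose bonds change. On the right-hand side, that atom is bonded to C8, the carbon bearing the trifluoromethyl group.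

A difference of 1.0 kcal/mol or less is too close to call; above that, the lower reaction energy is the more negative or less positive one; reactants and products keep their gas-phase structures, and the solvent model is applied to these in a single-point calculation; either member's reaction energy is a difference between the separate, relaxed molecules of the two sides: right-hand side less left-hand side; the reaction energies compared are electronic ones, from the single level B3LYP-D3(BJ)/def2-SVP.

The tert-butyl member has a reaction energy of -31.2 kcal/mol in the gas phase, the 2-furyl member one of -35.5 kcal/mol; the difference comes to 4.3 kcal/mol, and the lower value belongs to the 2-furyl member.

The tert-butyl member's reaction energy in a conductor-like polarizable continuum model of toluene amounts to -29.5 kcal/mol, the 2-furyl member's to -34.2 kcal/mol; the 2-furyl member's reaction energy is the lower of the two, by 4.7 kcal/mol.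

The difference, the 2-furyl member's reaction energy less the tert-butyl member's, is what a formal exchange would cost or give: the 2-furyl member's reaction forwards together with the tert-butyl member's backwards.

The tert-butyl member's reaction energy shifts by +1.7 kcal/mol between the gas phase and the conductor-like model of toluene; the 2-furyl member's shifts by +1.3 kcal/mol; the difference between the two changes by 0.4 kcal/mol, from -4.3 kcal/mol to -4.7 kcal/mol.

The count for this class covers 533 pairs built from 315 reactions: a reaction energy shifts by 1.1 kcal/mol in the median, a difference by 0.3 kcal/mol (sizes only); eight in ten differences change by 0.5 kcal/mol at most; 414 pairs can be ranked in the gas phase, and in the conductor-like model of toluene the ranking is unchanged in 395, reversed in none and lost, as too close, in 19; that count includes this pair.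

On a further pair from this class, carry the difference in the gas phase over unchanged; eight times out of ten the difference in the conductor-like model of toluene lies within 0.5 kcal/mol of that; of the 414 ranked pairs the ranking survives in 395; the 0.3 kcal/mol of a difference compares with 1.1 kcal/mol for a reaction energy on its own: at least double; what is measured is the change of medium, not the error of the continuum model.

Held against that rule, this pair's difference changes by 0.4 kcal/mol, within the rule's 0.5 kcal/mol; the 2-furyl member stays the lower member, in the gas phase and in the conductor-like model of toluene.

How often such an estimate holds was counted on some computed cases of the class; for further cases it may hold less often.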